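What sits on the reacting atoms? The reaction as drawn is `CC(C)[C:3]#[N+:7][O-:8].Cl[CH:6]=[CH2:5]>>CC(C)[C:3]1=[N:7][O:8][CH2:5][C@@H:6]1Cl`. In the first reactant an isopropyl group sits on C3, and C3 is linked through N7 to O8. In the second a chlorine atom sits on C6, while C5 is a bare methylene end. Two bonds form, C3-C6 and O8-C5. The C6-C5 bond drops to a single bond, and the C3-N7 triple bond drops to a double bond. The five-membered ring of the product carries the isopropyl group and the chlorine on neighbouring carbons.

The step drawn here, read from left to right, is a 1,3-dipolar cycloaddition of a nitrile oxide to an alkene.

How high should the barrier be? The forecaster reasoned that electronic preference would put O8 on the substituted carbon. It judged the orientation drawn here to be the disfavoured one. It expected a penalty for that orientation. The isopropyl group beside the chlorine should add to the cost at the forming C3-C6 bond. Chlorine was thought to be a weak influence on the alkene, so the barrier should resemble that of a plain terminal alkene with the penalty added.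

How much energy should the step release? The forecaster reasoned that a carbon-carbon pi bond and the pi system of the nitrile oxide would give way to two sigma bonds. It expected a strongly exothermic step. The chlorine and the neighbouring isopropyl group should trim that gain a little.

Now the calculation. The setting, unless another is named: electronic energy, ωB97M-V/def2-TZVP//B3LYP-D3(BJ)/def2-SVP, the gas phase, with a barrier measured from the separated molecules. The climb to the saddle point comes out as a barrier of 14.4 kcal/mol at ωB97M-V/def2-TZVP//B3LYP-D3(BJ)/def2-SVP in the gas phase, in electronic energy, above the separated molecules. The blind forecast of 14.0 kcal/mol for the barrier in electronic energy above the separated molecules at ωB97M-V/def2-TZVP//B3LYP-D3(BJ)/def2-SVP in the gas phase lies 0.4 kcal/mol under the calculated value and counts as a hit.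

Does that number depend on the level? Keeping the structures of the saddle point and of the minima on both sides as B3LYP-D3(BJ)/def2-SVP gave them, the barrier in electronic energy above the separated molecules in the gas phase is 9.6 kcal/mol at B3LYP-D3(BJ)/def2-SVP, 15.0 kcal/mol at M06-2X/6-311+G(d,p), 13.6 kcal/mol at M06-2X/6-31G(d) and 14.4 kcal/mol at ωB97M-V/def2-TZVP.

How far do these values sit from the level that supplied the geometries? Set against B3LYP-D3(BJ)/def2-SVP, M06-2X/6-311+G(d,p)//B3LYP-D3(BJ)/def2-SVP raises the barrier, counted from the separated molecules, by 5.4 kcal/mol; both barriers are in electronic energy in the gas phase. Likewise, set against B3LYP-D3(BJ)/def2-SVP, M06-2X/6-31G(d)//B3LYP-D3(BJ)/def2-SVP raises the barrier, counted from the separated molecules, by 4.0 kcal/mol; both barriers are in electronic energy in the gas phase.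

Where does the step lead? The path ends with a -43.4 kcal/mol reaction energy at ωB97M-V/def2-TZVP//B3LYP-D3(BJ)/def2-SVP in the gas phase, in electronic energy, between the minima at the two ends of the path. Beside it stands a -36.1 kcal/mol reaction energy at B3LYP-D3(BJ)/def2-SVP in the gas phase, in electronic energy, between the minima at the two ends of the path. The calculation also yields a -48.1 kcal/mol reaction energy at ωB97M-V/def2-TZVP//B3LYP-D3(BJ)/def2-SVP in the gas phase, in electronic energy, between the separate, relaxed molecules of the two sides. The blind forecast of -47.0 kcal/mol for the reaction energy in electronic energy between the separate, relaxed molecules of the two sides at ωB97M-V/def2-TZVP//B3LYP-D3(BJ)/def2-SVP in the gas phase lies 1.1 kcal/mol over the calculated value and counts as a hit.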